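We begin with what the forecaster had in front of it: the drawn structures and the list of bonds that change, with no computed number anywhere. Let us put the step on the board: `C/[N:2]=[C:1](C(F)(F)F)/[CH:7]=[CH:6]\[O:4][SiH:9](C)C>>C[N:2](/[C:1](C(F)(F)F)=[CH:7]\[CH:6]=[O:4])[SiH:9](C)C`. As drawn, from left to right, this step is a 1,5-shift of a silyl group from oxygen to nitrogen.

We read the left side along the chain. Si9 is bonded to O4 and carries a hydrogen and two methyl groups. O4 is joined to C6, C6 is double-bonded to C7, C7 is joined to C1, and C1 is double-bonded to N2. C1 also bears the trifluoromethyl group, and N2 bears a methyl group. On the right side Si9 is bonded to N2. N2-Si9 forms and O4-Si9 breaks. Along the chain, C1-C7 rises to a double bond and C6-O4 rises to a double bond, while N2-C1 drops to a single bond and C7-C6 drops to a single bond.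

Now the forecaster's reasoning. The forecaster reasoned that N2 would act as the nucleophile toward silicon. The forecaster assumed that no charged intermediate would be needed. It thought silicon could bind the departing oxygen and the incoming nitrogen at once, but mistakenly put both apical in a trigonal bipyramid; the short chain that joins them can span only neighbouring sites, not opposite ones. On that premise, the forecaster judged that the small silyl group would reach this geometry easily. The forecaster argued that the trifluoromethyl group on C1 should make N2 a weaker donor and that this should raise the barrier. The forecaster expected both bonds at silicon to be stretched and comparable at the transition state. It thought N2-Si9 would be a bit longer than O4-Si9. The forecaster pictured a nearly symmetric and central transition state.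

We turn to the calculation and start with the energies. The level is ωB97M-V/def2-TZVP//B3LYP-D3(BJ)/def2-SVP in the gas phase and the energies are given in electronic energy, unless something else is named; a barrier is counted from the reactant at its lowest located minimum. We weigh the two sides against each other: the step carries a 1.8 kcal/mol reaction energy in electronic energy between the separate, relaxed molecules of the two sides at ωB97M-V/def2-TZVP//B3LYP-D3(BJ)/def2-SVP in the gas phase. Next comes the climb, a 5.4 kcal/mol barrier in electronic energy above the reactant at its lowest located minimum at ωB97M-V/def2-TZVP//B3LYP-D3(BJ)/def2-SVP in the gas phase. The blind forecast of 27.0 kcal/mol for the barrier in electronic energy above the reactant at its lowest located minimum at ωB97M-V/def2-TZVP//B3LYP-D3(BJ)/def2-SVP in the gas phase lies 21.6 kcal/mol over the calculated value.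

The optimised structure at the top of that climb has a single imaginary frequency of 100i cm-1. Of the stretching of the two forming and breaking bonds in the imaginary mode, N2-Si9 makes up 69%.

We follow the two bonds at silicon one at a time. O4-Si9 runs from an O4-Si9 distance of 1.72 Å at the reactant end of the path to an O4-Si9 distance of 1.85 Å at the transition state. The forecast of 1.95 Å for O4-Si9 is 0.10 Å longer than the calculated value and counts as a hit. The incoming bond N2-Si9 shows an N2-Si9 distance of 2.07 Å and then an N2-Si9 distance of 1.83 Å at the product end of the path. The blind forecast of 2.15 Å for N2-Si9 at the transition state is 0.08 Å longer than the calculated value and counts as a hit.

Lengths alone leave open how far each bond has come, and for that we need a common measure: the charges are IAO charges and the bond orders are of Wiberg's kind, in the IAO basis, at B3LYP-D3(BJ)/def2-SVP. The two bonds at silicon show a bond order of 0.46 for N2-Si9 at the transition state and a bond order of 0.50 for O4-Si9. The bonds drawn double on the right show a bond order of 1.26 for C1-C7 and a bond order of 1.34 for C6-O4. Those drawn double on the left show a bond order of 1.58 for N2-C1 and a bond order of 1.47 for C7-C6.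

What do the atoms at the silyl group carry along the way? Si9 has a charge of 1.15 e on Si9 at the reactant end of the path and then a charge of 1.09 e on Si9 at the transition state. O4 has a charge of -0.52 e on O4 at the reactant end of the path and then a charge of -0.48 e on O4 at the transition state.

Back to the bond orders, now as progress. N2-Si9 stands at 57% of its change in bond order, and O4-Si9 stands at 33% of its change in bond order. N2-Si9 is further along than O4-Si9 at the transition state. On average the two forming and breaking bonds stand at 45% of their change in bond order at the transition state. The blind forecast that the transition state would be central holds: the transition state is central.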